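`C/[C:8]([CH3:9])=[CH:3]/[CH:2]=[N:1]/c1ccncc1`

The imine nitrogen N1 carries a pyridine ring and is doubly bonded to C2, a carbon with one hydrogen. C2 is singly bonded to C3, and C3 is doubly bonded to C8. C8 bears two methyl groups, and one of them, with carbon C9, carries the named hydrogen H9. The reaction as drawn is `C/[C:8]([CH3:9])=[CH:3]/[CH:2]=[N:1]/c1ccncc1>>C[C:8](=[CH2:9])/[CH:3]=[CH:2]\[NH:1]c1ccncc1`. The step drawn here, read from left to right, is a [1,5] sigmatropic shift of hydrogen from a methyl group, cis to the imine carbon and facing the lone pair of nitrogen, to the nitrogen of a 1-azadiene, giving a dienamine. H9-N1 forms and H9-C9 breaks. C9-C8 and C3-C2 each rise to a double bond, while C8-C3 and C2-N1 each drop to a single bond. The product has a methylene end at C9, keeps the other methyl group on C8, and bears H9 and the pyridine ring on N1.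

The forecaster reasoned that the carbon-hydrogen bond would have to stretch before the nitrogen could pick up the hydrogen. It thought nitrogen would be a better acceptor than a carbon end, and it expected a barrier a little below that of a carbon-to-carbon shift. It thought the pyridine ring would help the developing amine character. The forecaster thought the strong carbon-hydrogen bond would change first and the nitrogen-hydrogen bond would form afterwards. The forecaster judged the product at best thermoneutral and expected a transition state near the middle. The path should run in one stage through a single transition state.

Two conventions apply to the numbers along the path. Unless the sentence names something else, read every energy as electronic energy at B3LYP-D3(BJ)/def2-SVP in the gas phase and every barrier as measured from the minimum at the reactant end of the path. In addition, the charges are IAO charges and the bond orders are of Wiberg's kind, in the IAO basis. Attention goes to H9 and its two neighbours, C9 and N1: 4% into the stretch of the path in which the bonds change, the electronic energy at B3LYP-D3(BJ)/def2-SVP in the gas phase stands at 9.4 kcal/mol above the minimum at the reactant end of the path; H9-N1 is 1.93 Å long (bond order 0.05), H9-C9 is 1.10 Å long (0.88).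

Where does the transition state lie? The transition state lies at 44% of the stretch of the path in which the bonds change. The blind forecast that the transition state would be central holds: judged by how far the bond changes have come at the transition state, 51% on average (under 40% early, over 60% late), the transition state is central; the per cent of the stretch says where it lies on the way, which is another measure.

Do H9-C9 and H9-N1 change together or one after the other? At the transition state, H9-C9 and H9-N1 are about equally far along. H9-C9 is half changed at 43% of the stretch of the path in which the bonds change, and H9-N1 is half changed at 44% of that stretch. The sequence: the blind forecast that H9-C9 would change before H9-N1 along the path stays open: the calculation does not settle it.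

How high is the transition state? The calculation arrives at a barrier that comes to 28.6 kcal/mol above the minimum at the reactant end of the path, in electronic energy at ωB97M-V/def2-TZVP//B3LYP-D3(BJ)/def2-SVP in the gas phase. The path's own energies show a barrier that comes to 24.6 kcal/mol above the minimum at the reactant end of the path, in electronic energy at B3LYP-D3(BJ)/def2-SVP in the gas phase. The blind forecast of 32.0 kcal/mol for the barrier in electronic energy above the minimum at the reactant end of the path at B3LYP-D3(BJ)/def2-SVP in the gas phase lies 7.4 kcal/mol over the calculated value.

Beyond the transition state, the bonds to read are again H9-N1 and H9-C9: 75% into the stretch of the path in which the bonds change, the electronic energy at B3LYP-D3(BJ)/def2-SVP in the gas phase stands at 12.1 kcal/mol above the minimum at the reactant end of the path; H9-N1 is 1.03 Å long (bond order 0.79), H9-C9 is 1.80 Å long (0.09). From the point at 75% of that stretch the energy has 11.8 kcal/mol yet to fall to the minimum at the product end of the path. The step has a reaction energy of 0.3 kcal/mol between the minima at the two ends of the path, in electronic energy at B3LYP-D3(BJ)/def2-SVP in the gas phase. The blind forecast that the path would run in one stage holds: the path has a single stage.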